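The question asks how high the barrier of the step `C[C:2](=[O:1])[C@H:9](c1cccnc1)[SiH:8](C)C>>C/[C:2]([O:1][SiH:8](C)C)=[CH:9]/c1cccnc1` is and what number it takes at each level and medium.

In the reactant, C9 carries the dimethylsilyl group through Si8, a pyridine ring and a hydrogen. Next to it stands the carbonyl carbon C2, which bears a methyl group and O1. In the product, Si8 is bonded to O1, while the pyridine ring stays on C9 and the methyl group on C2. The Si8-O1 bond forms and the Si8-C9 bond breaks. C9-C2 rises to a double bond and C2-O1 drops to a single bond. As drawn, from left to right, this step is a 1,3-shift of a silyl group from carbon to oxygen.

The forecaster pictured Si8 bound to C9 and O1 at once in the transition state. It reasoned that silicon would accept such a geometry readily. Negative charge developing on C9 should keep the barrier up, and the pyridine ring should spread that charge and ease the climb. The forecaster argued that a much stronger silicon-oxygen bond in place of a carbon-silicon bond would drive the step. Trading the carbonyl double bond for a weaker carbon-carbon double bond should offset part of that gain. Conjugation of the new double bond with the ring should add further stabilisation. The forecaster concluded that the product would lie clearly below the reactant.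

The height of the climb comes next. Energies are given in electronic energy at ωB97M-V/def2-TZVP//B3LYP-D3(BJ)/def2-SVP in the gas phase, unless something else is named, and a barrier is counted from the reactant at its lowest located minimum. The calculation gives a barrier of 32.3 kcal/mol in electronic energy above the reactant at its lowest located minimum at ωB97M-V/def2-TZVP//B3LYP-D3(BJ)/def2-SVP in the gas phase. The blind forecast of 31.0 kcal/mol for the barrier in electronic energy above the reactant at its lowest located minimum at ωB97M-V/def2-TZVP//B3LYP-D3(BJ)/def2-SVP in the gas phase was 1.3 kcal/mol too low, which counts as a hit.

The same structures can be scored anew, and the barrier in electronic energy above the reactant at its lowest located minimum in the gas phase, always with the saddle point and the minima on both sides as optimised at B3LYP-D3(BJ)/def2-SVP, comes to 35.0 kcal/mol at B3LYP-D3(BJ)/def2-SVP, 34.1 kcal/mol at PBE0-D3(BJ)/def2-SVP, 32.3 kcal/mol at PBE0-D3(BJ)/def2-TZVP, 37.2 kcal/mol at ωB97X-D/def2-SVP and 32.3 kcal/mol at ωB97M-V/def2-TZVP. Pair by pair, going from B3LYP-D3(BJ)/def2-SVP to PBE0-D3(BJ)/def2-SVP//B3LYP-D3(BJ)/def2-SVP, in electronic energy in the gas phase, moves the barrier, counted from the reactant at its lowest located minimum, by 0.9 kcal/mol, which counts as about the same. Next, going from B3LYP-D3(BJ)/def2-SVP to PBE0-D3(BJ)/def2-TZVP//B3LYP-D3(BJ)/def2-SVP, in electronic energy in the gas phase, lowers the barrier, counted from the reactant at its lowest located minimum, by 2.7 kcal/mol. In the third comparison, going from B3LYP-D3(BJ)/def2-SVP to ωB97X-D/def2-SVP//B3LYP-D3(BJ)/def2-SVP, in electronic energy in the gas phase, raises the barrier, counted from the reactant at its lowest located minimum, by 2.2 kcal/mol.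

The medium comes last, with two solvents and two continuum models for each. For the first solvent, going from the gas phase to a conductor-like polarizable continuum model of acetonitrile at B3LYP-D3(BJ)/def2-SVP, in electronic energy, moves the barrier, counted from the reactant at its lowest located minimum, by 0.7 kcal/mol, which counts as about the same, and going from the gas phase to the SMD (solvation model based on density) continuum model of acetonitrile at B3LYP-D3(BJ)/def2-SVP, in electronic energy, moves the barrier, counted from the reactant at its lowest located minimum, by 0.5 kcal/mol, which counts as about the same. For the second solvent, going from the gas phase to a conductor-like polarizable continuum model of toluene at B3LYP-D3(BJ)/def2-SVP, in electronic energy, moves the barrier, counted from the reactant at its lowest located minimum, by 0.4 kcal/mol, which counts as about the same, and going from the gas phase to the SMD (solvation model based on density) continuum model of toluene at B3LYP-D3(BJ)/def2-SVP, in electronic energy, moves the barrier, counted from the reactant at its lowest located minimum, by 0.3 kcal/mol, which counts as about the same.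

The path ends in a -12.7 kcal/mol reaction energy in electronic energy between the minima at the two ends of the path at ωB97M-V/def2-TZVP//B3LYP-D3(BJ)/def2-SVP in the gas phase. The calculation also has a -11.6 kcal/mol reaction energy in electronic energy between the minima at the two ends of the path at B3LYP-D3(BJ)/def2-SVP in the gas phase. It further gives a -11.5 kcal/mol reaction energy in electronic energy between the separate, relaxed molecules of the two sides at ωB97M-V/def2-TZVP//B3LYP-D3(BJ)/def2-SVP in the gas phase. The blind forecast of -20.0 kcal/mol for the reaction energy in electronic energy between the separate, relaxed molecules of the two sides at ωB97M-V/def2-TZVP//B3LYP-D3(BJ)/def2-SVP in the gas phase was 8.5 kcal/mol too low.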